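Six atoms in a ring: I start there. At the saddle point of `CS(=O)(=O)[C:2]([CH:8]=[CH2:6])=[CH2:7].N#C[C:4](C#N)=[CH2:5]>>CS(=O)(=O)[C:2]1=[CH:8][CH2:6][CH2:5][C:4](C#N)(C#N)[CH2:7]1`, the reacting atoms form a ring of six atoms, C2, C8, C6, C5, C4 and C7.

I read the partners. In the sulfonyl molecule C2 carries the methylsulfonyl group, with a double bond to C7 and a single bond to C8. C8 is double-bonded to C6. In the other molecule C4 carries two cyano groups and a double bond to C5. Now the changes. C6-C5 forms. C7-C4 forms. C8-C2 rises to a double bond. C6-C8 drops to a single bond. C2-C7 drops to a single bond. C5-C4 drops to a single bond. I check the product. It has a six-membered carbon ring, with C7 between C2 and C4, so one methylene links the sulfonyl carbon to the dicyano carbon. The step drawn here, read from left to right, is a Diels-Alder reaction.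

Geometry next. I take the saddle point and the minima on both sides as optimised at B3LYP-D3(BJ)/def2-SVP. Every other level here is a single point on those geometries. So three questions stand open. How high is the barrier at the geometry's own level? What does each other level do to that number? How large is the reaction energy at each level?

Unless something else is named, barriers are counted from the separated molecules and given in electronic energy, in the gas phase, at B3LYP-D3(BJ)/def2-SVP.

I take the shifts before the barriers, one level at a time. To begin, with B3LYP-D3(BJ)/def2-SVP as the reference, B3LYP/6-31G(d)//B3LYP-D3(BJ)/def2-SVP gives a barrier, counted from the separated molecules, that is 8.5 kcal/mol higher, in electronic energy in the gas phase. Then, with B3LYP-D3(BJ)/def2-SVP as the reference, M06-2X/6-31G(d)//B3LYP-D3(BJ)/def2-SVP gives a barrier, counted from the separated molecules, that is 3.8 kcal/mol higher, in electronic energy in the gas phase. Next, with B3LYP-D3(BJ)/def2-SVP as the reference, M06-2X/6-311+G(d,p)//B3LYP-D3(BJ)/def2-SVP gives a barrier, counted from the separated molecules, that is 5.0 kcal/mol higher, in electronic energy in the gas phase. And for the remaining level, with B3LYP-D3(BJ)/def2-SVP as the reference, ωB97X-D/def2-SVP//B3LYP-D3(BJ)/def2-SVP gives a barrier, counted from the separated molecules, that is 4.0 kcal/mol higher, in electronic energy in the gas phase.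

Now the barriers themselves, in the same order, with the reference at the head. The optimised saddle point carries a barrier of 6.2 kcal/mol in electronic energy above the separated molecules at B3LYP-D3(BJ)/def2-SVP in the gas phase. A single point on it gives a barrier of 14.7 kcal/mol in electronic energy above the separated molecules at B3LYP/6-31G(d)//B3LYP-D3(BJ)/def2-SVP in the gas phase. I note a barrier of 10.0 kcal/mol in electronic energy above the separated molecules at M06-2X/6-31G(d)//B3LYP-D3(BJ)/def2-SVP in the gas phase. Then I note a barrier of 11.2 kcal/mol in electronic energy above the separated molecules at M06-2X/6-311+G(d,p)//B3LYP-D3(BJ)/def2-SVP in the gas phase. The list closes with a barrier of 10.2 kcal/mol in electronic energy above the separated molecules at ωB97X-D/def2-SVP//B3LYP-D3(BJ)/def2-SVP in the gas phase.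

Now the two ends of the step. The reference level gives a reaction energy of -46.8 kcal/mol in electronic energy between the separate, relaxed molecules of the two sides at B3LYP-D3(BJ)/def2-SVP in the gas phase. I write down a reaction energy of -38.8 kcal/mol in electronic energy between the separate, relaxed molecules of the two sides at B3LYP/6-31G(d)//B3LYP-D3(BJ)/def2-SVP in the gas phase. Beside it stands a reaction energy of -52.9 kcal/mol in electronic energy between the separate, relaxed molecules of the two sides at M06-2X/6-31G(d)//B3LYP-D3(BJ)/def2-SVP in the gas phase. Then comes a reaction energy of -50.0 kcal/mol in electronic energy between the separate, relaxed molecules of the two sides at M06-2X/6-311+G(d,p)//B3LYP-D3(BJ)/def2-SVP in the gas phase. The list closes with a reaction energy of -55.2 kcal/mol in electronic energy between the separate, relaxed molecules of the two sides at ωB97X-D/def2-SVP//B3LYP-D3(BJ)/def2-SVP in the gas phase.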